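At the reactant end of the path stands `F[c:10]1[c:5]([O:3][CH2:1][CH:13]=[CH2:9])[cH:12][cH:2][cH:7][cH:4]1`. An allyl chain of three carbons, C1, C13 and C9, hangs from the ring by way of the oxygen O3, which is bonded to the ring carbon C5. Next to C5 in the ring is C10, the carbon that carries the fluorine. The six-membered ring is drawn with alternating double bonds, and the chain ends in a double bond between C13 and C9.

What has to happen to reach `F[C@:10]1([CH2:9][CH:13]=[CH2:1])[C:5](=[O:3])[CH:12]=[CH:2][CH:7]=[CH:4]1`? The chain lets go of the oxygen at one end and takes hold of the ring at the other. O3-C1 breaks. C10-C9 forms. C5-O3 rises to a double bond, and C1-C13 rises to a double bond as well, while C13-C9 drops to a single bond. In the product C10 holds four single bonds, to the fluorine, to C9, to C5 and to C4, and the remaining ring carbons are drawn as a diene beside the carbonyl group. The whole change reads `F[c:10]1[c:5]([O:3][CH2:1][CH:13]=[CH2:9])[cH:12][cH:2][cH:7][cH:4]1>>F[C@:10]1([CH2:9][CH:13]=[CH2:1])[C:5](=[O:3])[CH:12]=[CH:2][CH:7]=[CH:4]1`.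

Three questions are open. Do the breaking bond and the forming bond change side by side, or one after the other? Where on the way does the transition state lie? How high is it?

Two conventions are needed to follow the path. In this text by bond order is meant the Wiberg bond order in the IAO basis. As for energies, what follows is electronic energy at B3LYP-D3(BJ)/def2-SVP in the gas phase wherever nothing else is named, with each barrier counted from the minimum at the reactant end of the path.

Where do C9 and C10 stand, and how does the oxygen hold C1, at the start of the stretch? The calculation finds that at 1% of the stretch of the path in which the bonds change the electronic energy at B3LYP-D3(BJ)/def2-SVP in the gas phase is 12.3 kcal/mol above the minimum at the reactant end of the path, with C10-C9 at 2.72 Å (bond order 0.02), O3-C1 at 1.56 Å (0.84).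

The next thing to watch is the pair of distances at the top of the path, the gap from C9 to the fluorine-bearing carbon and the gap opening between the oxygen and C1. The saddle point has the shape of a boat, and at 58% of that stretch the energy is 36.4 kcal/mol, with C10-C9 at 2.25 Å (bond order 0.34), O3-C1 at 2.31 Å (0.20).

Which of the two bonds moves ahead of the other? Followed over the whole stretch, along the path C10-C9 lags behind O3-C1.

How far apart are they? For the breaking bond, O3-C1 reaches half of its change at 34% of the stretch of the path in which the bonds change. For the forming bond, C10-C9 reaches half of its change at 69% of that stretch.

Does the path pause anywhere between the two events? In the computed profile the path has a single stage.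

Where does that put the saddle point among the bond changes? Here judged by how far the bond changes have come, the transition state is central.

How high is the climb? The path itself has a barrier of 36.4 kcal/mol in electronic energy above the minimum at the reactant end of the path at B3LYP-D3(BJ)/def2-SVP in the gas phase. A single-point energy on the same geometries yields a barrier of 42.8 kcal/mol in electronic energy above the minimum at the reactant end of the path at ωB97M-V/def2-TZVP//B3LYP-D3(BJ)/def2-SVP in the gas phase.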